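Let us start with what sits on the reacting atoms in `C[c:4]1[n:10][n:9][cH:6][n:5][n:7]1.COC(=O)[C:8](CO)=[CH2:2]>>COC(=O)[C@@:8]1(CO)[C@:4]2(C)[N:10]=[N:9][C@@H:6]([N:5]=[N:7]2)[CH2:2]1`. On the left we see a six-membered ring of two carbons and four nitrogens. C4 carries a methyl group and has N7 and N10 as neighbours. C6 carries one hydrogen and has N5 and N9 as neighbours. In the partner, C8 carries the ester group and a hydroxymethyl group, while C2 is an unsubstituted methylene end, joined to C8 by the double bond. Two bonds form, C4-C8 and C6-C2. C8-C2 drops to a single bond. N10-N9 rises to a double bond, and N7-N5 rises to a double bond. On the right, C4 and C6 are bridgeheads, and we count three bridges between them: N10 with N9, N7 with N5, and C8 with C2. The step drawn here, read from left to right, is a Diels-Alder reaction of an azine with an alkene.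

From these structures one would expect both new carbon-carbon bonds to close within a single transition state, so the path should run in one stage. The forecaster reasoned that the electron-poor ring and the ester-bearing alkene would complement each other only weakly, and it judged that this would keep the barrier from being a low one. The forecaster argued that C4-C8 would lag because it would have substituents at both ends. It expected C6-C2 to develop sooner, since C6 would offer only a hydrogen and C2 would be the end with the most pi density used in bonding, a premise that holds for the frontier-orbital coefficient but not for the overall pi density, which the ester draws away from C2. With both bonds partly formed, the transition state should lie near the middle of the path.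

Now we walk the path, and we fix our terms: the level is B3LYP-D3(BJ)/def2-SVP in the gas phase and the energies are given in electronic energy, unless something else is named; a barrier is counted from the complex of the two partners. For the bonds, by bond order is meant the Wiberg bond order in the IAO basis, by charge the IAO charge. We keep an eye on C4-C8 and C6-C2: 26% into the stretch of the path in which the bonds change, the electronic energy at B3LYP-D3(BJ)/def2-SVP in the gas phase stands at 13.8 kcal/mol above the complex of the two partners; C4-C8 is 2.58 Å long (bond order 0.09), C6-C2 is 2.32 Å long (0.15).

Where on this stretch does the transition state lie? The transition state lies at 51% of the stretch of the path in which the bonds change. The optimised transition state is s-trans, with the oxygen of the carbonyl group on C8 on the side of its bond to C8 away from C8-C2. On the question of its place, the blind forecast that the transition state would be central does not hold: the two forming bonds have made 39% of their change in bond order at the transition state, on average: by that measure (under 40% early, over 60% late) it is early; where it lies on the way, in per cent of the stretch, is another measure.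

How high does the transition state stand? In the calculation we have a barrier in electronic energy above the complex of the two partners at ωB97M-V/def2-TZVP//B3LYP-D3(BJ)/def2-SVP in the gas phase that comes to 20.5 kcal/mol, beside a barrier in electronic energy above the complex of the two partners at B3LYP-D3(BJ)/def2-SVP in the gas phase that comes to 19.2 kcal/mol. The blind forecast of 22.0 kcal/mol for the barrier in electronic energy above the complex of the two partners at B3LYP-D3(BJ)/def2-SVP in the gas phase was 2.8 kcal/mol too high.

Do C4-C8 and C6-C2 change together or one after the other? The blind forecast that C6-C2 would change before C4-C8 along the path has the numbers leaning in its favour: they put C6-C2 ahead, though not by enough on every measure for a firm call. The forecast that the path would run in one stage holds: the path runs in one stage.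

Back to C4-C8 and C6-C2: 73% into the stretch of the path in which the bonds change, the electronic energy at B3LYP-D3(BJ)/def2-SVP in the gas phase stands at 11.6 kcal/mol above the complex of the two partners; C4-C8 is 2.12 Å long (bond order 0.54), C6-C2 is 1.69 Å long (0.80).

The point at 73% of that stretch is not the path's end: its energy stands 20.6 kcal/mol above the minimum at the product end of the path. The calculation gives a reaction energy of -9.0 kcal/mol in electronic energy between the minima at the two ends of the path at B3LYP-D3(BJ)/def2-SVP in the gas phase. For steps of this kind the more reliable ωB97M-V/def2-TZVP puts the reaction energy about 6 kcal/mol lower than B3LYP-D3(BJ)/def2-SVP does, which would make it about -15 kcal/mol for this step.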